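What has to be known first is what sits on the reacting atoms. The reaction as drawn is `CO[B:2](OC)[CH2:5]/[CH:6]=[CH:4]/Cl.FC(F)C[CH:1]=[O:8]>>CO[B:2](OC)[O:8][C@@H:1](CC(F)F)[C@H:4](Cl)[CH:6]=[CH2:5]`. B2 carries two methoxy groups and the methylene end C5. C4, at the other end of the alkene, carries a chlorine. C1 is the aldehyde carbon, and a methylene links it to a difluoromethyl group. As drawn, from left to right, this step is an allylboration of an aldehyde. C4-C1 forms, B2-O8 forms and C5-B2 breaks, while C6-C5 rises to a double bond and C4-C6 and C1-O8 drop to single bonds. At the transition state the reacting atoms form a ring of six atoms, in a boat.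

What barrier might such a ring carry? One would expect the methoxy groups to dampen the Lewis acidity of B2 and raise the barrier. The forecaster reasoned that the chlorine should slow the carbon-carbon bond formation. The forecaster argued that the difluoromethyl group would make the carbonyl more electrophilic and compensate partly. The forecaster judged that a boat should lie above the corresponding chair. The forecaster reasoned that exchanging a carbon-boron bond and a carbonyl pi bond for a very strong boron-oxygen bond and a new carbon-carbon bond should make the step clearly downhill. The chlorine was thought to temper that a little.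

Before any energy, the convention: what follows is electronic energy at ωB97M-V/def2-TZVP on geometries from B3LYP-D3(BJ)/def2-SVP in the gas phase wherever nothing else is named, with each barrier counted from the separated molecules. The calculation finds a 13.6 kcal/mol barrier in electronic energy above the separated molecules at ωB97M-V/def2-TZVP//B3LYP-D3(BJ)/def2-SVP in the gas phase. The blind forecast of 22.0 kcal/mol for the barrier in electronic energy above the separated molecules at ωB97M-V/def2-TZVP//B3LYP-D3(BJ)/def2-SVP in the gas phase came out 8.4 kcal/mol too high.

What does nuclear motion add to that figure? Zero-point energy brings a 15.1 kcal/mol barrier in electronic energy with zero-point energy above the separated molecules at ωB97M-V/def2-TZVP//B3LYP-D3(BJ)/def2-SVP in the gas phase. Enthalpy gives a 14.1 kcal/mol barrier in enthalpy above the separated molecules at ωB97M-V/def2-TZVP//B3LYP-D3(BJ)/def2-SVP in the gas phase. Free energy comes next, with a 29.9 kcal/mol barrier in free energy (harmonic, 1 atm) above the separated molecules at ωB97M-V/def2-TZVP//B3LYP-D3(BJ)/def2-SVP in the gas phase. The treatment of the low modes then gives a 30.2 kcal/mol barrier in free energy (low modes after Grimme, 1 atm) above the separated molecules at ωB97M-V/def2-TZVP//B3LYP-D3(BJ)/def2-SVP in the gas phase.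

One more choice remains to be examined. The standard state of a free energy is the reference pressure or concentration at which every species is counted, and for dissolved molecules it is a fixed molarity. That choice yields a 28.0 kcal/mol barrier in free energy (harmonic, 1 M) above the separated molecules at ωB97M-V/def2-TZVP//B3LYP-D3(BJ)/def2-SVP in the gas phase. With the low modes treated as before, the answer is a 28.4 kcal/mol barrier in free energy (low modes after Grimme, 1 M) above the separated molecules at ωB97M-V/def2-TZVP//B3LYP-D3(BJ)/def2-SVP in the gas phase.

How much hangs on the level of theory? Keeping the structures of the saddle point and of the minima on both sides as B3LYP-D3(BJ)/def2-SVP gave them, the barrier in electronic energy above the separated molecules in the gas phase is 6.7 kcal/mol at B3LYP-D3(BJ)/def2-SVP, 17.8 kcal/mol at B3LYP/6-31G(d), 4.7 kcal/mol at PBE0-D3(BJ)/def2-SVP, 10.1 kcal/mol at PBE0-D3(BJ)/def2-TZVP and 13.6 kcal/mol at ωB97M-V/def2-TZVP. Taken one at a time, set against B3LYP-D3(BJ)/def2-SVP, B3LYP/6-31G(d)//B3LYP-D3(BJ)/def2-SVP raises the barrier, counted from the separated molecules, by 11.2 kcal/mol, both in electronic energy in the gas phase. Set against B3LYP-D3(BJ)/def2-SVP, PBE0-D3(BJ)/def2-SVP//B3LYP-D3(BJ)/def2-SVP lowers the barrier, counted from the separated molecules, by 1.9 kcal/mol, both in electronic energy in the gas phase. Set against B3LYP-D3(BJ)/def2-SVP, PBE0-D3(BJ)/def2-TZVP//B3LYP-D3(BJ)/def2-SVP raises the barrier, counted from the separated molecules, by 3.4 kcal/mol, both in electronic energy in the gas phase.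

Where does the step lead? The path ends with a reaction energy of -36.4 kcal/mol in electronic energy between the minima at the two ends of the path at B3LYP-D3(BJ)/def2-SVP in the gas phase. It also shows a reaction energy of -38.5 kcal/mol in electronic energy between the minima at the two ends of the path at ωB97M-V/def2-TZVP//B3LYP-D3(BJ)/def2-SVP in the gas phase. The separated molecules give a reaction energy of -46.2 kcal/mol in electronic energy between the separate, relaxed molecules of the two sides at ωB97M-V/def2-TZVP//B3LYP-D3(BJ)/def2-SVP in the gas phase. The blind forecast of -29.0 kcal/mol for the reaction energy in electronic energy between the separate, relaxed molecules of the two sides at ωB97M-V/def2-TZVP//B3LYP-D3(BJ)/def2-SVP in the gas phase came out 17.2 kcal/mol too high.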